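The question: how high is the barrier of the step below, and how far does that number differ from one level of theory to another on the same structures?

The step as drawn is `[CH2:1]=[N+:4]=[N-:3].C[C:7]#[C:6]C1CCC1>>C[C:7]1=[C:6](C2CCC2)[CH2:1][N:4]=[N:3]1`. Two molecules stand on the left. In the first, C1 is a methylene end with two hydrogens, doubly bonded to N4. N4 bears the positive formal charge and N3, at the other end of the chain, bears the negative one. In the second, C6 and C7 are joined by a triple bond. C7 bears a methyl group, and C6 bears a cyclobutyl group, a ring of four carbons. Neither of these two carbons carries a hydrogen.

On the right, C1 is bonded to C6 and N3 to C7. The methyl group therefore stands on the carbon next to N3, and the cyclobutyl group on the carbon next to the methylene. Two bonds form, C1-C6 and N3-C7. C1-N4 drops to a single bond, and C6-C7, triple on the left, is a double bond on the right. The product is a ring of five atoms: C1, C6, C7, N3 and N4.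

As drawn, from left to right, this step is a 1,3-dipolar cycloaddition of a diazo compound to an alkyne.

At the saddle point between the two sides, the reacting atoms form a ring of five atoms. That saddle point and the minima on both sides were optimised at B3LYP-D3(BJ)/def2-SVP, and every other level here is a single point on those structures. Here the level is B3LYP-D3(BJ)/def2-SVP in the gas phase, energies are told in electronic energy and a barrier is measured from the separated molecules, save where something else is named.

What does the step to each of the other levels do to the barrier? And how high is the barrier at each of them?

The shifts come first, starting with a change of basis set alone: from B3LYP-D3(BJ)/def2-SVP to B3LYP-D3(BJ)/def2-TZVP//B3LYP-D3(BJ)/def2-SVP the barrier, counted from the separated molecules, rises by 2.1 kcal/mol; both barriers are in electronic energy in the gas phase. A different functional on a different basis set is the next case: from B3LYP-D3(BJ)/def2-SVP to M06-2X/6-31G(d)//B3LYP-D3(BJ)/def2-SVP the barrier, counted from the separated molecules, rises by 1.5 kcal/mol; both barriers are in electronic energy in the gas phase. Two further levels share the basis set of the first case, each with a functional of its own. For one of them, from B3LYP-D3(BJ)/def2-SVP to ωB97M-V/def2-TZVP//B3LYP-D3(BJ)/def2-SVP the barrier, counted from the separated molecules, rises by 3.2 kcal/mol; both barriers are in electronic energy in the gas phase. For the other, from B3LYP-D3(BJ)/def2-SVP to ωB97X-D/def2-TZVP//B3LYP-D3(BJ)/def2-SVP the barrier, counted from the separated molecules, rises by 5.3 kcal/mol; both barriers are in electronic energy in the gas phase.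

Now the barriers themselves, in the same order, beginning at the level of the optimisation. The calculation assigns the step a barrier of 15.6 kcal/mol at B3LYP-D3(BJ)/def2-SVP in the gas phase, in electronic energy, above the separated molecules. With the basis set changed, the same structures carry a barrier of 17.7 kcal/mol at B3LYP-D3(BJ)/def2-TZVP//B3LYP-D3(BJ)/def2-SVP in the gas phase, in electronic energy, above the separated molecules. The next single point yields a barrier of 17.1 kcal/mol at M06-2X/6-31G(d)//B3LYP-D3(BJ)/def2-SVP in the gas phase, in electronic energy, above the separated molecules. Then comes a barrier of 18.8 kcal/mol at ωB97M-V/def2-TZVP//B3LYP-D3(BJ)/def2-SVP in the gas phase, in electronic energy, above the separated molecules. The remaining single point gives a barrier of 20.9 kcal/mol at ωB97X-D/def2-TZVP//B3LYP-D3(BJ)/def2-SVP in the gas phase, in electronic energy, above the separated molecules.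

What does each level say of the two sides of the step, the ring against the separate reactants? The level of the optimisation assigns a -53.2 kcal/mol reaction energy at B3LYP-D3(BJ)/def2-SVP in the gas phase, in electronic energy, between the separate, relaxed molecules of the two sides. Its single point on the changed basis set yields a -48.6 kcal/mol reaction energy at B3LYP-D3(BJ)/def2-TZVP//B3LYP-D3(BJ)/def2-SVP in the gas phase, in electronic energy, between the separate, relaxed molecules of the two sides. The next level in the order gives a -58.8 kcal/mol reaction energy at M06-2X/6-31G(d)//B3LYP-D3(BJ)/def2-SVP in the gas phase, in electronic energy, between the separate, relaxed molecules of the two sides. Then comes a -55.9 kcal/mol reaction energy at ωB97M-V/def2-TZVP//B3LYP-D3(BJ)/def2-SVP in the gas phase, in electronic energy, between the separate, relaxed molecules of the two sides. The order closes with a -54.9 kcal/mol reaction energy at ωB97X-D/def2-TZVP//B3LYP-D3(BJ)/def2-SVP in the gas phase, in electronic energy, between the separate, relaxed molecules of the two sides.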